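`FC(F)(F)[C:3]#[N+:5][O-:2].CC/[CH:6]=[CH:9]/C=O>>CC[C@H:6]1[C:3](C(F)(F)F)=[N:5][O:2][C@@H:9]1C=O`

`[CH:3]#[N+:5][O-:2].CC/[CH:6]=[CH:9]/C=O>>CC[C@@H:6]1[CH:3]=[N:5][O:2][C@H:9]1C=O`

The two reactions drawn here belong to one class: read from left to right, each is a 1,3-dipolar cycloaddition of a nitrile oxide to an alkene.

Both reactions use the same alkene, a five-carbon aldehyde with its carbon-carbon double bond between C6 and C9. An ethyl group sits on C6 and the aldehyde group sits on C9; neither group has a bond made or broken in the drawing. The partner in both is a nitrile oxide, a chain of three atoms, C3, N5 and O2, with a triple bond from C3 to N5, a plus charge on N5 and a minus charge on O2. In the trifluoromethyl member and the hydrogen member alike, two new bonds form: C3-C6 and O2-C9. No bond breaks outright. C6-C9 drops to a single bond, and C3-N5, triple as drawn in the nitrile oxide, is a double bond in the product. The one change between the two reactions is the group on C3: the trifluoromethyl member carries a trifluoromethyl group there, the hydrogen member a hydrogen atom. That group sits directly on a reacting atom, the carbon at one end of the new C3-C6 bond. Each product is a five-membered ring of three carbons, one nitrogen and one oxygen. Going round it from C3, the atoms run N5, O2, C9, C6.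

One set of geometries, from B3LYP-D3(BJ)/def2-SVP, serves both levels; a gap is called only where it is larger than 1.0 kcal/mol; electronic energy and the gas phase apply to every barrier here; the zero of both barriers is the separated molecules.

The barriers at B3LYP/def2-SVP are 13.2 kcal/mol for the trifluoromethyl member and 15.0 kcal/mol for the hydrogen member; between the two lies a gap of 1.8 kcal/mol, the trifluoromethyl member being the lower.

The trifluoromethyl member comes to a barrier of 6.0 kcal/mol at B3LYP-D3(BJ)/def2-SVP, the hydrogen member to one of 9.3 kcal/mol; the trifluoromethyl member's is the lower by 3.3 kcal/mol.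

The barriers move by -7.2 kcal/mol for the trifluoromethyl member and by -5.7 kcal/mol for the hydrogen member between B3LYP/def2-SVP and B3LYP-D3(BJ)/def2-SVP; taken as the hydrogen member's barrier less the trifluoromethyl member's, the gap is +1.8 kcal/mol at B3LYP/def2-SVP and +3.3 kcal/mol at B3LYP-D3(BJ)/def2-SVP, a move of 1.5 kcal/mol.

Over 781 counted pairs, made of 884 reactions of this class, the median size of a barrier's move is 7.6 kcal/mol, that of a gap's move 0.5 kcal/mol; 1.2 kcal/mol or less is the move of eight gaps in ten; where the gap is called at B3LYP/def2-SVP, in 420 pairs, the order holds at B3LYP-D3(BJ)/def2-SVP in 353, turns in 8 and is too close to call in 59; this pair is one of those counted.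

As for a further pair of this class, what the gap is at B3LYP/def2-SVP serves as the estimate at B3LYP-D3(BJ)/def2-SVP, and eight of ten stay within 1.2 kcal/mol of that; a single barrier is another matter: its median move, 7.6 kcal/mol, is at least twice the gap's, 0.5 kcal/mol; none of these numbers says how accurate either level is.

Worked on this pair: a move of 1.5 kcal/mol, beyond the allowance of 1.2 kcal/mol; the order of the two holds, with the trifluoromethyl member the lower at B3LYP/def2-SVP as at B3LYP-D3(BJ)/def2-SVP.

How often such an estimate holds was counted on some computed cases of the class; for further cases it may hold less often.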